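You asked: how high is the barrier for this ring to come apart, and which number counts as the barrier? Start with the drawing. The reactant `O=[C:3]1[CH2:4][CH2:1][N:6]1C1CCC1` has a four-membered ring holding one nitrogen and three carbons. N6 carries a cyclobutyl group, and its neighbour C3 carries the carbonyl oxygen. C4 and C1 are plain methylene groups, with C1 bonded to N6 and C4 bonded to C3. Two bonds break, C4-C3 and C1-N6, while C4-C1 rises to a double bond and N6-C3 rises to a double bond. Out come `O=C=NC1CCC1` and `C=C`.

As drawn, from left to right, this step is a [2+2] cycloreversion of a beta-lactam to an alkene and an isocyanate.

From the structures alone, one would expect the four-membered ring to sit high in energy and to give some of that back on opening. The forecaster reasoned that the new pi bonds would be weaker than the single bonds given up. It reasoned that the isocyanate and ethylene would be stable products, and that the step would still cost energy on balance. The forecaster judged that a concerted suprafacial path would be symmetry-disfavoured. It expected help from the nitrogen lone pair and the carbonyl, and it thought the cyclobutyl group would add slightly to that help. It concluded that the step would need strong heating.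

To fix the ground for every number, unless something else is named, an energy here is an electronic energy at ωB97M-V/def2-TZVP on geometries from B3LYP-D3(BJ)/def2-SVP in the gas phase, and a barrier is counted from the reactant at its lowest located minimum. For this saddle point the calculation gives a 60.8 kcal/mol barrier in electronic energy above the reactant at its lowest located minimum at ωB97M-V/def2-TZVP//B3LYP-D3(BJ)/def2-SVP in the gas phase. The blind forecast of 45.0 kcal/mol for the barrier in electronic energy above the reactant at its lowest located minimum at ωB97M-V/def2-TZVP//B3LYP-D3(BJ)/def2-SVP in the gas phase was 15.8 kcal/mol too low.

For the step as a whole, the calculation finds an 18.5 kcal/mol reaction energy in electronic energy between the separate, relaxed molecules of the two sides at ωB97M-V/def2-TZVP//B3LYP-D3(BJ)/def2-SVP in the gas phase. The blind forecast of 12.0 kcal/mol for the reaction energy in electronic energy between the separate, relaxed molecules of the two sides at ωB97M-V/def2-TZVP//B3LYP-D3(BJ)/def2-SVP in the gas phase was 6.5 kcal/mol too low.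

Now your second question: one saddle point, several methods. The barrier in electronic energy above the reactant at its lowest located minimum in the gas phase, always with the saddle point and the minima on both sides as optimised at B3LYP-D3(BJ)/def2-SVP, comes to 58.5 kcal/mol at B3LYP-D3(BJ)/def2-SVP, 63.1 kcal/mol at M06-2X/6-31G(d), 68.0 kcal/mol at ωB97X-D/def2-SVP and 60.8 kcal/mol at ωB97M-V/def2-TZVP. Starting from the geometry's own level, in electronic energy in the gas phase, the change from B3LYP-D3(BJ)/def2-SVP to M06-2X/6-31G(d)//B3LYP-D3(BJ)/def2-SVP raises the barrier, counted from the reactant at its lowest located minimum, by 4.6 kcal/mol. On the same footing, in electronic energy in the gas phase, the change from B3LYP-D3(BJ)/def2-SVP to ωB97X-D/def2-SVP//B3LYP-D3(BJ)/def2-SVP raises the barrier, counted from the reactant at its lowest located minimum, by 9.5 kcal/mol.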